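Which groups sit on the reacting atoms? You can read them off the drawing: `C[C:7]#[N+:3][O-:2].c1coc([C:1]#[N:9])n1>>C[c:7]1[n:3][o:2][c:1](-c2ncco2)[n:9]1`. The step drawn here, read from left to right, is a 1,3-dipolar cycloaddition of a nitrile oxide to a cyano group.

Take the left-hand molecule, the nitrile oxide. C7 carries a methyl group and is triply bonded to N3; N3 bears the formal positive charge and is bonded to O2, which bears the formal negative charge. Now the right-hand molecule. A five-membered oxazole ring holds the cyano group on its carbon between the ring oxygen and the ring nitrogen, and C1 of that group is triply bonded to N9. What has to join what? Two bonds form: C7-N9 and O2-C1. Where do the atoms end up? The new five-membered ring of the product runs C7, N3, O2, C1, N9 and back to C7. C7-N3 and N9-C1, triple on the left, are bonds of this ring, and you will find no formal charges in the product.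

All barriers rest on electronic energies from B3LYP-D3(BJ)/def2-SVP; every structure stays as optimised in the gas phase; a solvent model changes the energy alone; a barrier is counted from the separated molecules. This step has a barrier of 10.1 kcal/mol in the gas phase and one of 11.4 kcal/mol in a conductor-like polarizable continuum model of toluene, a shift of +1.3 kcal/mol with the change of medium. Across the 66 steps counted in this class, the same change of medium shifts the barrier by +2.0 kcal/mol in the median, and by +1.4 kcal/mol to +2.7 kcal/mol in eight of ten; this step belongs to those counted and lies below that span. If a further step of this class is in question, add 2.0 kcal/mol to its barrier in the gas phase to estimate the one in the conductor-like model of toluene, the margin being 0.7 kcal/mol, the farthest that the span runs from its median; such a margin leaves the continuum model's own error aside. With this step's own numbers the rule reads 10.1 kcal/mol plus 2.0 kcal/mol, or 12.1 kcal/mol; the calculation in the conductor-like model of toluene gives 11.4 kcal/mol; the two lie 0.7 kcal/mol apart, inside the margin; the barrier in the gas phase, left as it is, lies 1.3 kcal/mol from the value computed in the conductor-like model of toluene; the margin goes by the span's longer side, so a step past the end that lies nearer the median may still be inside it.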